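Student: How much does the barrier of this step depend on the level of theory?

Tutor: Let us start with the drawing, before any energy: `CC[N+:7](=[CH2:5])[O-:2].CCCC[C:4]#[CH:3]>>CCCC[C:4]1=[CH:3][CH2:5][N:7](CC)[O:2]1`. On the left, N7 carries an ethyl group, a formal positive charge, the oxygen O2 with its formal negative charge, and a double bond to the methylene carbon C5. In the second molecule, C3 is the alkyne end that bears a hydrogen, and C4 is the alkyne carbon that bears the butyl chain. Reading across the arrow, two bonds form: C5-C3 and O2-C4. C5-N7 drops to a single bond, and C3-C4, a triple bond on the left, stands as a double bond on the right. At the saddle point the reacting atoms form a ring of five atoms.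

As drawn, from left to right, this step is a 1,3-dipolar cycloaddition of a nitrone to an alkyne.

The saddle point and the minima on both sides were optimised at B3LYP-D3(BJ)/def2-SVP, in the gas phase. Every other level here is a single point on those geometries. Two questions stay open. What does each single point do to the barrier? And how high is the barrier at each level?

Unless something else is named, an energy here is an electronic energy at B3LYP-D3(BJ)/def2-SVP in the gas phase and a barrier is counted from the separated molecules.

Start with ωB97X-D/def2-SVP, which keeps the basis set of the geometry's level. In electronic energy in the gas phase, the change from B3LYP-D3(BJ)/def2-SVP to ωB97X-D/def2-SVP//B3LYP-D3(BJ)/def2-SVP raises the barrier, counted from the separated molecules, by 2.6 kcal/mol. Then take ωB97M-V/def2-TZVP, which has a functional and a basis set of its own. In electronic energy in the gas phase, the change from B3LYP-D3(BJ)/def2-SVP to ωB97M-V/def2-TZVP//B3LYP-D3(BJ)/def2-SVP raises the barrier, counted from the separated molecules, by 5.4 kcal/mol.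

Now to the barriers themselves, in that order. The step faces a barrier that comes to 7.8 kcal/mol in electronic energy above the separated molecules at B3LYP-D3(BJ)/def2-SVP in the gas phase. With the first single point comes a barrier that comes to 10.4 kcal/mol in electronic energy above the separated molecules at ωB97X-D/def2-SVP//B3LYP-D3(BJ)/def2-SVP in the gas phase. The second single point brings a barrier that comes to 13.2 kcal/mol in electronic energy above the separated molecules at ωB97M-V/def2-TZVP//B3LYP-D3(BJ)/def2-SVP in the gas phase.

What lies between the two ends of the step?

The calculation finds a reaction energy that comes to -51.2 kcal/mol in electronic energy between the separate, relaxed molecules of the two sides at B3LYP-D3(BJ)/def2-SVP in the gas phase. Next stands a reaction energy that comes to -56.4 kcal/mol in electronic energy between the separate, relaxed molecules of the two sides at ωB97X-D/def2-SVP//B3LYP-D3(BJ)/def2-SVP in the gas phase. The third entry is a reaction energy that comes to -51.9 kcal/mol in electronic energy between the separate, relaxed molecules of the two sides at ωB97M-V/def2-TZVP//B3LYP-D3(BJ)/def2-SVP in the gas phase.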